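`Cl[C:2]#[N+:3][O-:5].COC[C:7](C(=O)OC)=[CH2:8]`

Let us start at the board with the ring in which everything happens. Five atoms make it up: C2, N3 and O5 come from one molecule, C7 and C8 from the other. The three-atom partner is `Cl[C:2]#[N+:3][O-:5]`, with a chlorine on C2, a positive formal charge on N3 and a negative one on O5. The two-atom partner is `COC[C:7](C(=O)OC)=[CH2:8]`, where C8 is the methylene end of the double bond and C7 bears both the methoxymethyl group and the methyl ester group. The ring we want to arrive at is in `COC[C@@:7]1(C(=O)OC)[O:5][N:3]=[C:2](Cl)[CH2:8]1`.

We read the bond changes off the drawings. C2-C8 forms, and O5-C7 forms. The triple bond C2-N3 is drawn as a double bond in the product, and C8-C7 drops to a single bond. In the product, C7 has four different neighbours: O5, C8 and its two substituents.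

Now we write our questions beside the ring. Where on the way from reactants to product does the transition state lie? How long are the two new bonds there, and what is their bond order? How high is the top of the path? And does the path have one stage or several?

Two conventions come before any number goes on the board. On the energies: energies are given in electronic energy at B3LYP-D3(BJ)/def2-SVP in the gas phase, unless something else is named, and a barrier is counted from the complex of the two partners. On the bonds: by bond order is meant the Wiberg bond order in the IAO basis, by charge the IAO charge.

We begin with the overall form of the path, and the calculation finds that the path has a single stage. That leaves us one saddle point to locate, and in the computed path the transition state lies at 23% of the stretch of the path in which the bonds change. As for its character, judged by how far the bond changes have come, the transition state is early.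

At that place we look at the two gaps across the ring, from C2 to C8 and from O5 to C7. 23% into the stretch of the path in which the bonds change, the electronic energy at B3LYP-D3(BJ)/def2-SVP in the gas phase stands at 9.2 kcal/mol above the complex of the two partners; C2-C8 is 2.28 Å long (bond order 0.24), O5-C7 is 2.50 Å long (0.13).

This is the top of the path, and the calculation assigns to the step a barrier in electronic energy above the complex of the two partners at B3LYP-D3(BJ)/def2-SVP in the gas phase that comes to 9.2 kcal/mol. A single-point energy on the same geometry yields a barrier in electronic energy above the complex of the two partners at ωB97M-V/def2-TZVP//B3LYP-D3(BJ)/def2-SVP in the gas phase that comes to 11.7 kcal/mol.

Next we ask where each new bond passes the midpoint of its own change. For the carbon-carbon bond, C2-C8 reaches half of its change at 40% of the stretch of the path in which the bonds change. For the carbon-oxygen bond, O5-C7 reaches half of its change at 58% of that stretch.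

Those two marks tell us where to stop next: at a point that lies between them. What do the same two gaps look like there, and where does the energy stand? 48% into the stretch of the path in which the bonds change, the electronic energy at B3LYP-D3(BJ)/def2-SVP in the gas phase stands at 1.2 kcal/mol above the complex of the two partners; C2-C8 is 1.91 Å long (bond order 0.64), O5-C7 is 2.28 Å long (0.36).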